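`COc1cccc(/[CH:2]=[N+:3](/C)[O-:9])c1.FC(F)[C:8]#[CH:6]`

At the saddle point, the ring in which the bonds change has five atoms, C2, N3, O9, C8 and C6, and they come from this reaction: `COc1cccc(/[CH:2]=[N+:3](/C)[O-:9])c1.FC(F)[C:8]#[CH:6]>>COc1cccc([C@H:2]2[N:3](C)[O:9][C:8](C(F)F)=[CH:6]2)c1`.

As drawn, from left to right, this step is a 1,3-dipolar cycloaddition of a nitrone to an alkyne.

Which bonds have to change? In `COc1cccc(/[CH:2]=[N+:3](/C)[O-:9])c1`, C2 carries the benzene ring with its methoxy group and is doubly bonded to N3, which bears a methyl group and the positive formal charge; O9 bears the negative one. In `[CH:6]#[C:8]C(F)F`, C6 is the terminal carbon of the triple bond and C8 carries the difluoromethyl group. Two bonds form, C2-C6 and O9-C8. C2-N3 drops to a single bond. C6-C8 is drawn triple in the alkyne and double in `COc1cccc([C@@H:2]2[CH:6]=[C:8](C(F)F)[O:9][N:3]2C)c1`, whose new ring of five atoms runs through C2, N3, O9, C8 and C6.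

Where do the structures of the calculation come from? The saddle point and the minima on both sides were optimised at B3LYP-D3(BJ)/def2-SVP, and every other level here is a single point on those geometries. Here the level is B3LYP-D3(BJ)/def2-SVP in the gas phase, energies are told in electronic energy and a barrier is measured from the separated molecules, save where something else is named.

What does going from the geometry's own level to each of the others do to the barrier? In the calculation, set against B3LYP-D3(BJ)/def2-SVP, B3LYP/6-31G(d)//B3LYP-D3(BJ)/def2-SVP raises the barrier, counted from the separated molecules, by 7.8 kcal/mol; both barriers are in electronic energy in the gas phase. The next level shares its basis set with the one just named. Set against B3LYP-D3(BJ)/def2-SVP, M06-2X/6-31G(d)//B3LYP-D3(BJ)/def2-SVP raises the barrier, counted from the separated molecules, by 1.1 kcal/mol; both barriers are in electronic energy in the gas phase. The remaining two levels share a functional and differ in basis set. Set against B3LYP-D3(BJ)/def2-SVP, ωB97X-D/6-311+G(d,p)//B3LYP-D3(BJ)/def2-SVP raises the barrier, counted from the separated molecules, by 6.2 kcal/mol; both barriers are in electronic energy in the gas phase. Set against B3LYP-D3(BJ)/def2-SVP, ωB97X-D/def2-SVP//B3LYP-D3(BJ)/def2-SVP raises the barrier, counted from the separated molecules, by 2.4 kcal/mol; both barriers are in electronic energy in the gas phase.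

How high, then, is the barrier itself at each level? As computed, on the geometries optimised at B3LYP-D3(BJ)/def2-SVP, the saddle point's and those of the minima on both sides, the barrier in electronic energy above the separated molecules in the gas phase comes to 6.2 kcal/mol at B3LYP-D3(BJ)/def2-SVP, 14.0 kcal/mol at B3LYP/6-31G(d), 7.3 kcal/mol at M06-2X/6-31G(d), 12.4 kcal/mol at ωB97X-D/6-311+G(d,p) and 8.6 kcal/mol at ωB97X-D/def2-SVP.

What separates the two sides of the reaction, level by level and in the same order? The calculation starts from a -46.3 kcal/mol reaction energy between the separate, relaxed molecules of the two sides, in electronic energy at B3LYP-D3(BJ)/def2-SVP in the gas phase. Next stands a -41.0 kcal/mol reaction energy between the separate, relaxed molecules of the two sides, in electronic energy at B3LYP/6-31G(d)//B3LYP-D3(BJ)/def2-SVP in the gas phase. Then comes a -53.7 kcal/mol reaction energy between the separate, relaxed molecules of the two sides, in electronic energy at M06-2X/6-31G(d)//B3LYP-D3(BJ)/def2-SVP in the gas phase. The third single point has a -46.9 kcal/mol reaction energy between the separate, relaxed molecules of the two sides, in electronic energy at ωB97X-D/6-311+G(d,p)//B3LYP-D3(BJ)/def2-SVP in the gas phase. The fourth has a -53.0 kcal/mol reaction energy between the separate, relaxed molecules of the two sides, in electronic energy at ωB97X-D/def2-SVP//B3LYP-D3(BJ)/def2-SVP in the gas phase.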